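Picture somebody who has only the drawings, and follow the first thought. The forecaster thought of a swap of partners around four atoms. The forecaster reasoned that three bond changes in so tight a ring would have poor orbital overlap, and that this should make the step slow. It reasoned further that an attack of the carbonyl oxygen on the amidine carbon would not pay on its own, so the push should come from the amino nitrogen adding to the aldehyde carbon in the same move. The forecaster argued that the gas phase would offer no solvent to shuttle protons, so the ring's whole price should appear in the barrier. What about the geometry? The forecaster expected the breaking bond at the amidine carbon to be strongly stretched at the saddle point, and it expected the new bond from oxygen to that carbon to be still long. The forecaster judged that breaking and forming would both stand near the middle of their change and that the product would be only slightly less stable than the reactants. From this the forecaster concluded that the transition state should be central.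

Now look at the drawings yourself before any number comes in. You need names for the two molecules: partner A is `C[CH:2]=[O:6]`, which bears C2 and O6, and partner B is `[H]/N=[C:8](\C)[NH2:4]`, which bears N4 and C8. The whole step is `C[CH:2]=[O:6].[H]/N=[C:8](\C)[NH2:4]>>[H]/N=[C:8](\C)[O:6][C@@H:2](C)[NH2:4]`. N4-C2 forms and C8-O6 forms, while C8-N4 breaks. C2-O6 drops to a single bond. The reacting atoms C2, O6, C8 and N4 make a ring of four atoms at the transition state, and the product is `[H]/N=[C:8](\C)[O:6][C@@H:2](C)[NH2:4]`, in which O6 bridges C8 and C2 while N4 sits on C2 as an amino group.

Where does the optimised saddle point put these atoms? Start with the bond from oxygen to the amidine carbon: the structure has C8-O6 measuring 1.71 Å at the transition state, against C8-O6 measuring 1.37 Å at the product end of the path. On this distance, the blind forecast of 1.85 Å for C8-O6 at the transition state is 0.14 Å longer than the calculated value and counts as a hit. Turn next to the bond that has to go. It starts with C8-N4 measuring 1.38 Å at the reactant end of the path, and the saddle point shows C8-N4 measuring 1.67 Å at the transition state. The forecast of 1.95 Å for C8-N4 is 0.28 Å longer than the calculated value. The third bond of the ring appears with N4-C2 measuring 1.51 Å, beside N4-C2 measuring 1.45 Å at the product end of the path.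

Which motion carries the system over the top? The saddle point has a single imaginary frequency of 504i cm-1. In that vibration, of the stretching of the three forming and breaking bonds in the imaginary mode, C8-O6 makes up 47%, and of the stretching of the three forming and breaking bonds in the imaginary mode, C8-N4 makes up 48%. For the bond from nitrogen to the aldehyde carbon, of the stretching of the three forming and breaking bonds in the imaginary mode, N4-C2 makes up 5%.

How high is the climb? One convention comes before the energies: unless something else is named, an energy here is an electronic energy at ωB97M-V/def2-TZVP on geometries from B3LYP-D3(BJ)/def2-SVP in the gas phase, and a barrier is counted from the complex of the two partners. The calculation then finds a 0.6 kcal/mol reaction energy in electronic energy between the minima at the two ends of the path at ωB97M-V/def2-TZVP//B3LYP-D3(BJ)/def2-SVP in the gas phase. For the height itself you can set three methods side by side: on the geometries optimised at B3LYP-D3(BJ)/def2-SVP, the saddle point's and those of the minima on both sides, the barrier in electronic energy above the complex of the two partners in the gas phase comes to 49.2 kcal/mol at B3LYP-D3(BJ)/def2-SVP, 46.9 kcal/mol at M06-2X/def2-TZVP and 46.8 kcal/mol at ωB97M-V/def2-TZVP. Against that figure, the blind forecast of 38.0 kcal/mol for the barrier in electronic energy above the complex of the two partners at ωB97M-V/def2-TZVP//B3LYP-D3(BJ)/def2-SVP in the gas phase lies 8.8 kcal/mol under the calculated value.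

How far has each bond come at the top? You need to know what is being counted here: bond orders are Wiberg bond orders in the IAO basis and charges are IAO charges, at B3LYP-D3(BJ)/def2-SVP. Take the bonds one at a time. N4-C2 has covered 87% of the way to its product bond order at the transition state. C8-O6 has covered 51% of the way to its product bond order, and C8-N4 has covered 44% of the way to its product bond order. For the ring as a whole, on average the three forming and breaking bonds stand at 61% of their change in bond order. That leaves the place of the saddle point on the path, where the blind forecast that the transition state would be central does not hold: the saddle point is late.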